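`Fc1c(F)c(F)c([N:2]=[N+:8]=[N-:9])c(F)c1F.CO/[CH:6]=[CH:4]/C=O`

The two bonds to make are N2-C4 and N9-C6, and the drawing that asks for them is `Fc1c(F)c(F)c([N:2]=[N+:8]=[N-:9])c(F)c1F.CO/[CH:6]=[CH:4]/C=O>>CO[C@H:6]1[N:9]=[N:8][N:2](c2c(F)c(F)c(F)c(F)c2F)[C@@H:4]1C=O`. N2 is the azide nitrogen on the pentafluorophenyl ring, and N9 is the terminal azide nitrogen. On the alkene, C4 carries the aldehyde group and C6 carries the methoxy group. Nothing is drawn as breaking outright: C4-C6 drops to a single bond, and N2-N8 drops to a single bond. N2, N8, N9, C6 and C4 end up joined in one ring of five atoms.

As drawn, from left to right, this step is a 1,3-dipolar cycloaddition of an azide to an alkene.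

At the saddle point the reacting atoms form a ring of five atoms, and the carbonyl group on C4 stands s-cis. Before I plan around a step like this, I want to pin down what I am being told. How high is the climb to that saddle point? And when somebody quotes me "the barrier", how many different numbers can that one structure carry?

The setting, unless another is named: electronic energy, ωB97M-V/def2-TZVP//B3LYP-D3(BJ)/def2-SVP, the gas phase, with a barrier measured from the separated molecules. The bare starting figure for this saddle point is a barrier of 24.4 kcal/mol above the separated molecules, in electronic energy at ωB97M-V/def2-TZVP//B3LYP-D3(BJ)/def2-SVP in the gas phase.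

Now I work along the corrections one at a time. Vibrations at the bottom of each well come in here, and the barrier, counted from the separated molecules, moves by 0.5 kcal/mol when electronic energy with zero-point energy takes the place of electronic energy at B3LYP-D3(BJ)/def2-SVP in the gas phase: the two values count as about the same. The heat term is the next stop. The barrier, counted from the separated molecules, moves by 0.2 kcal/mol when enthalpy takes the place of electronic energy at B3LYP-D3(BJ)/def2-SVP in the gas phase: the two values count as about the same.

The kind of energy I plan with comes next. Its plain harmonic form carries a barrier of 37.4 kcal/mol above the separated molecules, in free energy (harmonic, 1 atm) at ωB97M-V/def2-TZVP//B3LYP-D3(BJ)/def2-SVP in the gas phase. Handling the low modes separately yields a barrier of 38.8 kcal/mol above the separated molecules, in free energy (low modes after Grimme, 1 atm) at ωB97M-V/def2-TZVP//B3LYP-D3(BJ)/def2-SVP in the gas phase.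

One choice remains, the reference point. For a dissolved species, the standard state is the reference concentration at which its free energy is quoted. The harmonic route on that footing gives a barrier of 35.5 kcal/mol above the separated molecules, in free energy (harmonic, 1 M) at ωB97M-V/def2-TZVP//B3LYP-D3(BJ)/def2-SVP in the gas phase. The route with the treated low modes gives a barrier of 36.9 kcal/mol above the separated molecules, in free energy (low modes after Grimme, 1 M) at ωB97M-V/def2-TZVP//B3LYP-D3(BJ)/def2-SVP in the gas phase.

Where does the step lead? The ring closure has a reaction energy that comes to -5.9 kcal/mol between the minima at the two ends of the path, in electronic energy at B3LYP-D3(BJ)/def2-SVP in the gas phase. It also has a reaction energy that comes to -14.8 kcal/mol between the minima at the two ends of the path, in electronic energy at ωB97M-V/def2-TZVP//B3LYP-D3(BJ)/def2-SVP in the gas phase.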